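The bonds to be made and changed carry their atom labels in the reaction as drawn: `O=[C:4]=[CH:6]Cl.O=[C:7]=[CH:5]F>>O=[C:4]1[C@@H:6](Cl)[C:7](=O)[C@@H:5]1F`. As drawn, from left to right, this step is a [2+2] cycloaddition of two ketenes to a cyclobutane-1,3-dione. The molecule `O=[C:4]=[CH:6]Cl` is chloroketene: C4 carries a doubly bonded oxygen and is doubly bonded to C6, and C6 bears one hydrogen and one chlorine. The molecule `O=[C:7]=[CH:5]F` is fluoroketene: C7 carries a doubly bonded oxygen and is doubly bonded to C5, and C5 bears one hydrogen and one fluorine. Neither molecule holds a ring or a formal charge. C4 and C7 each have two neighbours, both joined by double bonds. Two bonds form, and each links a halogen-bearing carbon of one molecule to the carbonyl carbon of the other: C6-C7 joins the chlorine-bearing carbon of chloroketene to the carbonyl carbon of fluoroketene, and C4-C5 joins the carbonyl carbon of chloroketene to the fluorine-bearing carbon of fluoroketene. In the same step C6-C4 drops to a single bond, and C5-C7 drops to a single bond. The two carbon-oxygen double bonds stand in the product as they stand in the reactants. The two halogen-bearing carbons are joined to each other by no bond, and the same goes for the two carbonyl carbons. What is new in the product is a four-membered carbon ring in which the carbonyl carbons C4 and C7 alternate with C6 and C5; C6 now bears hydrogen, chlorine and two ring carbons, C5 bears hydrogen, fluorine and two ring carbons, and both are drawn as stereocentres. B3LYP-D3(BJ)/def2-SVP, gas phase, for energies, geometries and harmonic frequencies alike; in this class two molecules meet at the saddle point, and both barriers count from the separated molecules. Zero-point energy is what a molecule's vibrations keep at absolute zero; a barrier takes in its change from starting point to saddle point. 4.3 kcal/mol in electronic energy, 5.5 kcal/mol with zero-point energy: a correction of +1.2 kcal/mol. In the 99 reactions counted for this class the median correction is +1.2 kcal/mol, four in five from +0.7 kcal/mol to +1.7 kcal/mol. A margin of 0.5 kcal/mol around the electronic barrier plus 1.2 kcal/mol took in at least four in five of these reactions: keep it for a further reaction. For this reaction the sum is 5.5 kcal/mol, the computed barrier 5.5 kcal/mol: a gap of 0.0 kcal/mol, inside the margin.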